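For the step `CO[C:6]([CH:8]=[CH2:5])=[CH2:4].CC(=O)[C:9]#[C:3]C(F)(F)F>>CO[C:6]1=[CH:8][CH2:5][C:9](C(C)=O)=[C:3](C(F)(F)F)[CH2:4]1`, how high is the barrier, how long are the two forming bonds at the transition state, and how far along the path does that state lie?

The forecaster had the structures, the bonds that change, the level of theory and the medium in front of it, and it had no number of the calculation. C6 carries the methoxy group and is joined to C8 and C4; C8 is joined to C5, so the chain runs C4, C6, C8, C5 with a methylene group at each end. On the other molecule, C9 carries the acetyl group, C3 carries the trifluoromethyl group, and a triple bond joins the two. Two bonds form, C5-C9 and C4-C3, and a ring of six atoms closes. C8-C6 rises to a double bond, C5-C8 drops to a single bond, C6-C4 drops to a single bond, and C9-C3 ends as a double bond of the ring.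

As drawn, from left to right, this step is a Diels-Alder reaction with an alkyne as the dienophile.

Turning an acyl group about its bond to the alkyne carbon can give more than one saddle point, and only one of them is given here, so its barrier is not shown to be the lowest; in a check of twelve reactions of ester and ketone alkynes (b3lyp-d3bj with def2-svp, three starts each, one group turned) two or three were found, the next about as high as the lowest on ten.

Partner A is `[CH2:5]=[CH:8][C:6](=[CH2:4])OC`, which bears C4, C5, C6 and C8, and partner B is `CC(=O)[C:9]#[C:3]C(F)(F)F`, which bears C3 and C9.

The forecaster mistakenly reasoned that the methoxy group on C6 would raise the electron density mainly at C5 and less at C4, when in fact it donates mainly to C4. It thought that the trifluoromethyl group would polarize the triple bond toward C9, which is probably mistaken, as the conjugated acetyl group should set the polarity and make C3 the electrophilic end. From these premises the forecaster wrongly concluded that C5, rather than C4, should be the most nucleophilic carbon of the chain and that pairing C5 with C9 would set up a push-pull arrangement. It expected C5-C9 to be the bond further advanced at the transition state, and it expected C4-C3 to lag at a greater distance. The forecaster reasoned that exchanging pi bonds for two sigma bonds would make the step strongly exothermic. It concluded that the transition state should come early, with long forming bonds. The forecaster argued that the linear alkyne carbons must bend, which would cost energy. It reasoned that the two withdrawing groups on the alkyne and the donor on the other molecule should lower the barrier again. It inferred a single value for the barrier from those effects.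

The optimised saddle point has a single imaginary frequency of 288i cm-1. The calculation places C5-C9 at 2.71 Å at the transition state. The forecast of 2.15 Å for C5-C9 came out 0.56 Å too short. The same structure has C4-C3 at 2.08 Å. The forecast of 2.55 Å for C4-C3 came out 0.47 Å too long. For scale, the calculation has C5-C9 at 1.51 Å at the product end of the path and C4-C3 at 1.51 Å.

The bond orders are of Wiberg's kind, in the IAO basis and the charges are IAO charges, at B3LYP-D3(BJ)/def2-SVP. How far have the two forming bonds come? The saddle point has a bond order of 0.13 for C5-C9 at the transition state and a bond order of 0.40 for C4-C3. C5-C9 stands at 13% of its change in bond order, and C4-C3 stands at 40% of its change in bond order. On average the two forming bonds stand at 26% of their change in bond order, and the structure has a synchronicity of 0.48 at the transition state. The blind forecast that the transition state would be early holds: the saddle point is early. Along the path the bonds change in one stage, and along the path C5-C9 lags behind C4-C3.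

The bonds of partner A have moved as well, with a bond order of 1.20 for C8-C6 at the transition state, a bond order of 1.73 for C5-C8 and a bond order of 1.40 for C6-C4. In partner B the alkyne bond has a bond order of 2.36 for C9-C3. Partner A has given up 0.27 e of charge at the transition state, and partner B has taken up 0.27 e of charge at the transition state.

On the energy side, unless the sentence names something else, read every energy as electronic energy at M06-2X/def2-TZVP on geometries from B3LYP-D3(BJ)/def2-SVP in the gas phase and every barrier as measured from the separated molecules. The frontier orbitals come with the HOMO of partner A at -6.0 eV at B3LYP-D3(BJ)/def2-SVP and the LUMO of partner B at -2.5 eV at B3LYP-D3(BJ)/def2-SVP. The gap from the HOMO of partner A to the LUMO of partner B at B3LYP-D3(BJ)/def2-SVP, 3.6 eV, is smaller than the gap from the HOMO of partner B to the LUMO of partner A at B3LYP-D3(BJ)/def2-SVP, 7.2 eV. Over the whole step, the calculation gives a -68.7 kcal/mol reaction energy in electronic energy between the separate, relaxed molecules of the two sides at M06-2X/def2-TZVP//B3LYP-D3(BJ)/def2-SVP in the gas phase. For the climb to the saddle point, the 12.1 kcal/mol of electronic energy to distort partner A, the 12.8 kcal/mol of electronic energy to distort partner B and the electronic interaction energy of -21.0 kcal/mol between them add up to the barrier of 3.9 kcal/mol in electronic energy above the separated molecules at B3LYP-D3(BJ)/def2-SVP in the gas phase. For the step as drawn, the calculation arrives at a barrier that comes to 11.8 kcal/mol in electronic energy above the separated molecules at M06-2X/def2-TZVP//B3LYP-D3(BJ)/def2-SVP in the gas phase. The blind forecast of 16.0 kcal/mol for the barrier in electronic energy above the separated molecules at M06-2X/def2-TZVP//B3LYP-D3(BJ)/def2-SVP in the gas phase came out 4.2 kcal/mol too high.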